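Notes to self on the azide and alkene fork. Start with what is drawn. In `N#Cc1cccc([N:9]=[N+:5]=[N-:1])c1` the aryl ring sits on N9, and that ring carries a cyano group in the meta position. N5 stands in the middle of the chain with the formal positive charge, and N1 is the bare terminal nitrogen with the formal negative charge. In `C[C:7](CC#N)=[CH2:3]` C3 is a methylene end with nothing on it but hydrogens, while C7 bears a methyl group and a cyanomethyl group.

The two ends of the chain can meet the two alkene carbons in two ways. The substituted carbon at terminal nitrogen path is `N#Cc1cccc([N:9]=[N+:5]=[N-:1])c1.C[C:7](CC#N)=[CH2:3]>>C[C@@:7]1(CC#N)[N:1]=[N:5][N:9](c2cccc(C#N)c2)[CH2:3]1`: N9-C3 forms and N1-C7 forms, giving `C[C@]1(CC#N)CN(c2cccc(C#N)c2)N=N1`. The substituted carbon at substituted nitrogen path is `N#Cc1cccc([N:9]=[N+:5]=[N-:1])c1.C[C:7](CC#N)=[CH2:3]>>C[C@:7]1(CC#N)[N:9](c2cccc(C#N)c2)[N:5]=[N:1][CH2:3]1`: N9-C7 forms and N1-C3 forms, giving `C[C@@:7]1(CC#N)[CH2:3][N:1]=[N:5][N:9]1c1cccc(C#N)c1`. Either way the product ring has five atoms, the aryl ring stays on N9, and the alkene bond between C3 and C7 drops to a single bond, as does the double bond between N5 and N9. What differs is which alkene carbon ends up beside the aryl-bearing nitrogen.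

The forecaster reasoned that the cyano group of the alkene would pull only weakly from one carbon away and that the alkene would stay on the donor side of the pair. It reasoned, mistakenly, that N1 would seek the alkene carbon best able to bear positive character and that C3 would be that carbon; in fact that carbon is C7, and the nucleophilic end of the azide is N9. It reasoned that the methyl group and alkyl branch of C7 would stabilise the developing cationic character there. It argued that the largest alkene coefficient would sit on C3 and would pair with the large coefficient on N1. Both arguments should place C7 next to N9. The forecaster thought that the quaternary C7 beside the aryl-bearing N9 would carry a penalty and that the electronic preference would outweigh it. It thought that the meta cyano group on the ring would reinforce that preference. The forecaster expected that the path joining the substituted carbon to the substituted nitrogen would have the lower barrier.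

Unless something else is named, an energy here is an electronic energy at ωB97M-V/def2-TZVP on geometries from B3LYP-D3(BJ)/def2-SVP in the gas phase and a barrier is counted from the separated molecules. As for the two barriers, the blind forecast that the substituted carbon at substituted nitrogen path would have the lower barrier does not hold: the barrier in electronic energy above the separated molecules at ωB97M-V/def2-TZVP//B3LYP-D3(BJ)/def2-SVP in the gas phase on the substituted carbon at terminal nitrogen path, 19.3 kcal/mol, and that on the substituted carbon at substituted nitrogen path, 18.5 kcal/mol, are about the same.

Now to the geometry of each saddle point. Bond orders are Wiberg bond orders in the IAO basis, at B3LYP-D3(BJ)/def2-SVP. The optimised structure with C7 facing N1 has lengths of 2.14 Å for N9-C3 and 2.14 Å for N1-C7 at the transition state of the substituted carbon at terminal nitrogen path. N9-C3 at the transition state of the substituted carbon at terminal nitrogen path, 2.14 Å, and N1-C7, 2.14 Å, are about the same. In the same structure, N9-C3 stands at 35% of its change in bond order at the transition state of the substituted carbon at terminal nitrogen path, and N1-C7 stands at 36% of its change in bond order.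

Then the structure with C7 facing N9. Its saddle point has lengths of 2.22 Å for N9-C7 and 2.05 Å for N1-C3 at the transition state of the substituted carbon at substituted nitrogen path. N9-C7 at the transition state of the substituted carbon at substituted nitrogen path, 2.22 Å, is longer than N1-C3, 2.05 Å. In this structure, N9-C7 stands at 30% of its change in bond order at the transition state of the substituted carbon at substituted nitrogen path, and N1-C3 stands at 42% of its change in bond order. Across the pair, the transition state is early in both paths.

Now the gap between the two barriers. The barrier in electronic energy above the separated molecules at ωB97M-V/def2-TZVP//B3LYP-D3(BJ)/def2-SVP in the gas phase of the substituted carbon at substituted nitrogen path and that of the substituted carbon at terminal nitrogen path lie 0.8 kcal/mol apart, which counts as about the same. Set side by side, the substituted carbon at substituted nitrogen path and the substituted carbon at terminal nitrogen path lie too close to name a winner.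

The two products differ too: the reaction energy in electronic energy between the separate, relaxed molecules of the two sides at ωB97M-V/def2-TZVP//B3LYP-D3(BJ)/def2-SVP in the gas phase on the substituted carbon at substituted nitrogen path, -28.4 kcal/mol, is higher than that on the substituted carbon at terminal nitrogen path, -32.4 kcal/mol.

Last, how far the gap hangs on the method: the barrier in electronic energy above the separated molecules at B3LYP-D3(BJ)/def2-SVP in the gas phase on the substituted carbon at terminal nitrogen path, 13.0 kcal/mol, is higher than that on the substituted carbon at substituted nitrogen path, 11.8 kcal/mol.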